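`C[C:8](c1ccccc1)=[N+:2]=[N-:5].[CH:6]#[CH:4]>>C[C@:8]1(c2ccccc2)[N:2]=[N:5][CH:4]=[CH:6]1`

`CC(=O)[C:8](C)=[N+:2]=[N-:5].[CH:6]#[CH:4]>>CC(=O)[C@@:8]1(C)[N:2]=[N:5][CH:4]=[CH:6]1`

The two reactions shown share their class: either one, taken from left to right as drawn, is a 1,3-dipolar cycloaddition of a diazo compound to an alkyne.

One group is swapped between the two drawings: the phenyl member carries a phenyl group on C8, and the acetyl member carries an acetyl group there. On the left-hand side of each reaction stand two molecules: a diazo compound, whose chain C8, N2, N5 has a formal plus charge on N2 and a formal minus charge on N5, and ethyne, with C6 and C4 joined by a triple bond. On the right-hand side stands one molecule, a five-membered ring of C8, N2, N5, C4 and C6, with no formal charges. For both members the right-hand side has two bonds that the left-hand side lacks: C8-C6 and N5-C4 are new bonds. C8-N2 drops to a single bond, and C6-C4 drops to a double bond. The changed group sits directly on C8, an atom whose bonds change, on both sides. In the diazo compound C8 is the end of the chain; in the ring it is the saturated carbon between N2 and C6. In the phenyl member a ring carbon of the phenyl group is the atom bonded to C8, and in the acetyl member the carbonyl carbon is.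

Both reaction energies are defined alike: the difference between the separate, relaxed molecules of the two sides, with the left-hand side subtracted; only the kind of energy changes; level and medium stay B3LYP-D3(BJ)/def2-SVP and the gas phase; the structures of reactants and products were optimised once, at B3LYP-D3(BJ)/def2-SVP, and their harmonic frequencies come from that level too; reaction energies are ranked with their signs, the more negative being the lower, and not ranked at 1.0 kcal/mol or less apart; each free energy is that of ideal gases at 1 atm and 298.15 K; two molecules end as one in both reactions: translation and rotation are given up for vibration, a loss of entropy that the free energy counts and the electronic energy does not.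

For the reaction energy in electronic energy the calculation returns -49.6 kcal/mol for the phenyl member and -47.0 kcal/mol for the acetyl member; the two differ by 2.6 kcal/mol, with the phenyl member the lower.

Taken in free energy, the reaction energy is -33.8 kcal/mol in the phenyl member's case and -30.5 kcal/mol in the acetyl member's: the phenyl member is lower in reaction energy by 3.3 kcal/mol.

Run the acetyl member's reaction forwards and the phenyl member's backwards, on paper: the energy of that exchange is the acetyl member's reaction energy less the phenyl member's.

The shifts from electronic energy to free energy are +15.8 kcal/mol (the phenyl member) and +16.5 kcal/mol (the acetyl member); the difference was +2.6 kcal/mol and becomes +3.3 kcal/mol: a change of 0.7 kcal/mol.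

From 315 reactions of this class 329 pairs were formed and counted: 0.5 kcal/mol is the median size of a difference's change, 17.5 kcal/mol that of a reaction energy's shift; in eight pairs out of ten the change is 1.3 kcal/mol or less; 261 pairs can be ranked in electronic energy, and in free energy the ranking is unchanged in 231, reversed in none and lost, as too close, in 30; this pair was itself counted.

For a pair of the class that was not counted, carry the difference in electronic energy over unchanged; eight times out of ten the difference in free energy lies within 1.3 kcal/mol of that; the lower member stays the lower in 231 of 261 pairs that can be ranked; one reaction energy alone shifts by 17.5 kcal/mol in the median, at least double the 0.5 kcal/mol of a difference; the accuracy of the harmonic treatment is not what these counts test.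

Held against that rule, this pair's difference changes by 0.7 kcal/mol, within the rule's 1.3 kcal/mol; the phenyl member stays the lower member, in electronic energy and in free energy.

How often such an estimate holds was counted on some computed cases of the class; for further cases it may hold less often.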